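Which ring of atoms do you watch here? Take the reaction as drawn, `C/[N+:6]([O-:2])=[CH:7]/C#N.C1[CH:4]=[CH:5]1>>C[N:6]1[O:2][C@H:5]2C[C@H:4]2[C@H:7]1C#N`: at the transition state the reacting atoms O2, N6, C7, C4 and C5 form a ring of five. As drawn, from left to right, this step is a 1,3-dipolar cycloaddition of a nitrone to an alkene. What is the nitrone? N6 carries a methyl group and a formal positive charge, O2 carries a formal negative charge, and N6 is double-bonded to C7, which bears one hydrogen and the cyano group. And the alkene? It is cyclopropene: C4 and C5 share the double bond, each bears one hydrogen, and a methylene group links them in a three-membered ring. Which bonds change? C7-C4 forms and O2-C5 forms. C7-N6 drops to a single bond, and C4-C5 drops to a single bond. What is new in the product? A ring closes through the two new bonds and shares C4-C5 with the three-membered ring, and N6 and O2 bear no formal charge.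

B3LYP-D3(BJ)/def2-SVP for energies, geometries and harmonic frequencies alike, ideal gases at 298.15 K and 1 atm each; in this class two molecules meet at the saddle point, and barriers count from the separated molecules. A Gibbs free energy of activation adds to the electronic barrier the changes in zero-point energy, thermal enthalpy and, times minus the temperature, entropy. This step has an electronic barrier of 3.0 kcal/mol; in free energy it stands at 16.4 kcal/mol: a correction of +13.4 kcal/mol. Taken alone the entropy term amounts to +12.8 kcal/mol; joining two freely moving molecules into one unit at the saddle point trades translation and rotation for vibration. 318 steps counted for the class: a median correction of +14.6 kcal/mol, four in five between +13.6 kcal/mol and +15.5 kcal/mol; this step's correction lies under that range. To estimate a further step of this class, add 14.6 kcal/mol to its electronic barrier and expect to be within 1.0 kcal/mol, as for at least four in five counted steps. Here: 3.0 kcal/mol plus 14.6 kcal/mol makes 17.6 kcal/mol, against 16.4 kcal/mol computed: 1.2 kcal/mol apart, outside the margin.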